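Question: for the loss of dihydrogen from `C[C@@]1(O)CN2C[C@H]21`, how high is the barrier, how stretched are the two carbon-hydrogen bonds at the saddle point, and where on the path does that saddle point lie?

The forecaster could see the drawn structures, the list of bonds that change, and the method and medium that were asked for. It could see no energy, no distance and no bond order from the calculation. The labelled reaction is `O[C@:5]1([CH3:8])CN2[CH2:9][C@H:3]21>>O[C:5](CN1[CH:9]=[CH:3]1)=[CH2:8].[H][H]`. In the reactant a four-membered ring and a three-membered ring share the bond between the nitrogen and C3. C5 carries the hydroxyl group and the methyl carbon C8. C9 is the methylene carbon of the three-membered ring. H8 sits on C8 and H9 sits on C9. C8-H8 breaks, C9-H9 breaks and C5-C3 breaks, while H8-H9 forms. In the drawn products C8-C5 rises to a double bond, which gives the enol `[CH2:8]=[C:5](O)CN1[CH:9]=[CH:3]1`, and C9-C3 rises to a double bond inside the three-membered ring. The reacting atoms H8, C8, C5, C3, C9 and H9 make up a ring of six.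

The forecaster reasoned that two carbon-hydrogen bonds and a carbon-carbon bond would have to be given up to a great extent ahead of any full return from the new bond between the hydrogens. It expected the opening of the bicycle and the hydroxyl group on C5 to help somewhat. The forecaster judged that the unsaturated three-membered ring with its nitrogen lone pair would be a costly product, so that the reaction energy should be unfavourable. The forecaster concluded that the barrier would be very high and that the transition state should look like the products. It expected both carbon-hydrogen bonds to be stretched there. The forecaster thought that C8-H8 would be the more extended of the two, since it assumed, probably mistakenly, that a plain methyl group would hold its hydrogen more firmly than the ring carbon C9; carbon-hydrogen bonds on a three-membered ring are usually about as strong as a methyl group's, or stronger.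

Now the calculation, beginning with geometry. According to it, the path has a single stage. The reactant minimum has a C8-H8 distance of 1.10 Å at the reactant end of the path and a C9-H9 distance of 1.10 Å, along with a C5-C3 distance of 1.54 Å. The saddle point found for the six-atom ring shows H8-H9 at 0.90 Å and C8-H8 at 1.64 Å and C5-C3 at 2.45 Å and C9-H9 at 1.57 Å at the transition state, and it carries a single imaginary frequency of 1003i cm-1. As for what moves in that mode, C8-H8 makes up 38% of the stretching of the four forming and breaking bonds in the imaginary mode, and C9-H9 makes up 40% of the stretching of the four forming and breaking bonds in the imaginary mode.

For the extent of bond change a convention is needed: the bond orders are of Wiberg's kind, in the IAO basis and the charges are IAO charges, at B3LYP-D3(BJ)/def2-SVP. The calculation gives a bond order of 0.27 for C8-H8 at the transition state and a bond order of 0.31 for C9-H9, and by this count at the transition state, C8-H8 and C9-H9 are about equally far along. Over the whole set, on average the four forming and breaking bonds stand at 69% of their change in bond order at the transition state.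

The energies come next, and here too a convention stands in front: energies are given in electronic energy at ωB97M-V/def2-TZVP//B3LYP-D3(BJ)/def2-SVP in the gas phase, unless something else is named, and a barrier is counted from the minimum at the reactant end of the path. The calculation gives a reaction energy of 75.8 kcal/mol in electronic energy between the minima at the two ends of the path at ωB97M-V/def2-TZVP//B3LYP-D3(BJ)/def2-SVP in the gas phase. For the climb to the saddle point, the same saddle point gives a barrier in electronic energy above the minimum at the reactant end of the path in the gas phase of 107.5 kcal/mol at B3LYP-D3(BJ)/def2-SVP, 117.1 kcal/mol at M06-2X/def2-TZVP and 118.0 kcal/mol at ωB97M-V/def2-TZVP.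

The verdicts remain, guess by guess. On the methyl hydrogen: the blind forecast of 1.52 Å for C8-H8 at the transition state came out 0.12 Å too short, which counts as a hit. On the ring hydrogen: the forecast of 1.42 Å for C9-H9 came out 0.15 Å too short, which counts as a hit. On the place of the saddle point along the path: the blind forecast that the transition state would be late holds: the saddle point is late. On the height of the climb: the blind forecast of 70.0 kcal/mol for the barrier in electronic energy above the minimum at the reactant end of the path at ωB97M-V/def2-TZVP//B3LYP-D3(BJ)/def2-SVP in the gas phase came out 48.0 kcal/mol too low.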